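The bonds to be made and broken are read from the labels of the drawn reaction, `C[N:1]=[N+:5]=[N-:4].c1coc(C[C:7]#[CH:6])n1>>C[n:1]1[n:5][n:4][c:7](Cc2ncco2)[cH:6]1`. The step drawn here, read from left to right, is a 1,3-dipolar cycloaddition of an azide to an alkyne. Two molecules stand on the left. The azide `C[N:1]=[N+:5]=[N-:4]` is methyl azide, a chain of three nitrogens, N1, N5 and N4, with the methyl group on N1, a formal positive charge on N5 and a formal negative charge on N4. The alkyne `c1coc(C[C:7]#[CH:6])n1` has its triple bond between C6 and C7; C6 is the terminal carbon and carries a hydrogen, and C7 carries a methylene group whose other bond runs to an oxazole ring. One molecule stands on the right, the triazole `C[n:1]1[n:5][n:4][c:7](Cc2ncco2)[cH:6]1`, with N1, N5, N4, C7 and C6 as the atoms of its five-membered ring. Two bonds form. N1-C6 joins the methyl-bearing nitrogen to the hydrogen-bearing carbon, and N4-C7 joins the nitrogen with no substituent to the carbon with the methylene group. No pair of atoms loses its link outright. N1-N5 and N5-N4 are drawn as double bonds on the left and C6-C7 as a triple bond there; on the right all three are bonds of the ring. Neither formal charge remains on the right. The class is one in which two molecules become one; a single level serves throughout, B3LYP-D3(BJ)/def2-SVP in the gas phase, for geometries and harmonic frequencies too; the two reaction energies told here are taken between the separate, relaxed molecules of the two sides, as the product side's energy less the reactant side's. A correction of +5.0 kcal/mol leads from this step's reaction energy of -78.4 kcal/mol in electronic energy to -73.4 kcal/mol with zero-point energy. The correction is a change in zero-point energy, the energy that every vibration keeps even at absolute zero: one molecule made from two has more vibrations than the two had together. Across all classes, over 22,029 computed steps in which two molecules become one (none larger than 28 non-hydrogen atoms), around a median of +4.5 kcal/mol, four in five of the corrections lie from +3.4 kcal/mol to +5.6 kcal/mol; so a step of no known class is estimated by its electronic reaction energy plus 4.5 kcal/mol, with 1.1 kcal/mol as the margin. That margin comes from the classes counted, most of them cycloadditions, and holds less often outside them. Narrowed to this class (427 counted steps) the median correction is +4.9 kcal/mol and four in five fall between +4.3 kcal/mol and +5.3 kcal/mol; this step lies inside that range. Knowing the class sharpens the estimate: add 4.9 kcal/mol to the electronic reaction energy of a further step to reach the one with zero-point energy, margin 0.6 kcal/mol (how far that range reaches from its median); it is the correction's spread that the margin measures: how accurate the reaction energy is at this level is another matter. Here the rule by the count of molecules yields -73.9 kcal/mol and the calculation -73.4 kcal/mol: a gap of 0.5 kcal/mol, inside that rule's margin of 1.1 kcal/mol. The class's rule, worked likewise: -78.4 kcal/mol plus 4.9 kcal/mol gives -73.5 kcal/mol, 0.1 kcal/mol from the computed -73.4 kcal/mol, inside the class's margin of 0.6 kcal/mol; the nearer estimate is the class's.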